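In the step `CCOC(=O)[C:4]#[N+:5][O-:7].CS[CH:3]=[CH2:1]>>CCOC(=O)[C:4]1=[N:5][O:7][CH2:1][C@H:3]1SC`, which atoms join, and which bonds differ between the two sides?

C4 carries an ethyl ester group through the ester's carbonyl carbon, and its future partner C3 carries a methylthio group through sulfur, with the methylene end C1 as C3's neighbour. The step drawn here, read from left to right, is a 1,3-dipolar cycloaddition of a nitrile oxide to an alkene. The molecule `CCOC(=O)[C:4]#[N+:5][O-:7]` is the ethyl ester of a nitrile oxide: a chain of C4, N5 and O7, with a triple bond between C4 and N5, a formal positive charge on N5 and a formal negative charge on O7. The alkene `[CH2:1]=[CH:3]SC` is methyl vinyl sulfide, with its double bond between C3 and C1. The product `CCOC(=O)[C:4]1=[N:5][O:7][CH2:1][C@H:3]1SC` is a single molecule with a five-membered ring, running C4, N5, O7, C1, C3. The new bond C4-C3 joins the two substituted carbons, and the new bond O7-C1 joins the oxygen to the methylene end. C3-C1 drops to a single bond. C4-N5 is drawn as a double bond on the product side. The formal charges on N5 and O7 are gone. No pair of atoms bonded on the left stands apart on the right. In the product, C3 is a stereocentre bearing hydrogen and the methylthio group, drawn with one configuration.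

The geometries come from B3LYP-D3(BJ)/def2-SVP and stay the same at both levels; all energies are electronic energies in the gas phase; each reaction energy is taken between the separate, relaxed molecules of the two sides. This step's reaction energy reads -48.6 kcal/mol at M06-2X/def2-TZVP and -51.7 kcal/mol at ωB97M-V/def2-TZVP; that is a shift of -3.1 kcal/mol. For this class (1,539 counted steps), the shift has its median at -4.3 kcal/mol; -5.1 kcal/mol to -3.3 kcal/mol holds eight of ten; this step is among those counted and lies over that span. For a further step of this class, the reaction energy at ωB97M-V/def2-TZVP is estimated as the one at M06-2X/def2-TZVP less 4.3 kcal/mol; the margin is 1.0 kcal/mol, that span's farthest reach from its median; what the margin covers is the shift's spread among the counted steps, not the error of either level. Applied to this step, the rule turns -48.6 kcal/mol into -52.9 kcal/mol (less 4.3 kcal/mol), where ωB97M-V/def2-TZVP gives -51.7 kcal/mol; the difference, 1.2 kcal/mol, is outside the margin.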